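Student: What can I read off this step from its structures, atom by atom?

Tutor: Start on the left with the azimine, `CC(=O)[N-:4]/[N+:3](C)=[N:1]/C`. Its chain of three nitrogens runs N1, N3, N4. N4 carries the acetyl group and the formal negative charge. N3, the middle atom, carries a methyl group and the formal positive charge. N1 carries a methyl group and is double-bonded to N3. Its partner is the alkene, `COC(=O)O[CH:9]=[CH2:2]`. C9 carries one hydrogen and, through oxygen, the methoxycarbonyloxy group. C2 is a methylene end, double-bonded to C9. On the right stands a single molecule, `COC(=O)O[C@@H:9]1[N:1](C)[N:3](C)[N:4](C(C)=O)[CH2:2]1`, with a five-membered ring of three nitrogens and two carbons and no formal charge on any atom.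

The step drawn here, read from left to right, is a 1,3-dipolar cycloaddition of an azimine to an alkene.

Two new bonds appear on the product side, and each links an end of the nitrogen chain to an end of the alkene. N1-C9 forms, joining the nitrogen with the methyl group to the carbon with the oxygen. N4-C2 forms, joining the nitrogen with the acetyl group to the methylene carbon. What is gone is the second bond between two pairs of atoms: N1-N3 drops to a single bond, and C9-C2 drops to a single bond. C9 is now a stereocentre, drawn with one configuration, and holds hydrogen, oxygen, N1 and C2.

All energies are electronic energies in the gas phase; one set of geometries, optimised at B3LYP-D3(BJ)/def2-SVP, serves both levels; reaction energies are differences between the separate, relaxed molecules of the two sides.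

This step's reaction energy reads -54.1 kcal/mol at B3LYP-D3(BJ)/def2-SVP and -56.0 kcal/mol at ωB97M-V/def2-TZVP, a shift of -1.9 kcal/mol.

For this class (232 counted steps), the median shift is -1.5 kcal/mol and eight of ten fall between -2.9 kcal/mol and -0.2 kcal/mol; this step, one of those counted, lies inside that span.

For a further step in this class, take 1.5 kcal/mol off its reaction energy at B3LYP-D3(BJ)/def2-SVP to estimate the one at ωB97M-V/def2-TZVP, with a margin of 1.4 kcal/mol, that span's farthest reach from its median; the margin is on the shift between the two levels alone, not on how accurate either level is.

On this step: -54.1 kcal/mol less 1.5 kcal/mol gives -55.6 kcal/mol, where ωB97M-V/def2-TZVP gives -56.0 kcal/mol, 0.4 kcal/mol away, inside the margin.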